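`CC(C)[C:6]#[N+:3][O-:2].CC[CH:4]=[S:9]`

Look first at what hangs on the reacting atoms. C6 carries an isopropyl group, and its link to N3 is drawn as a triple bond. N3 bears the formal positive charge and O2, at the other end of that chain, the formal negative one. In the second molecule C4 carries an ethyl group and one hydrogen, and it is doubly bonded to S9, both atoms uncharged as drawn. The step as drawn is `CC(C)[C:6]#[N+:3][O-:2].CC[CH:4]=[S:9]>>CC[C@H:4]1[O:2][N:3]=[C:6](C(C)C)[S:9]1`. The step drawn here, read from left to right, is a 1,3-dipolar cycloaddition of a nitrile oxide to a thiocarbonyl group.

Reading across the arrow, two bonds form: C6-S9 joins the carbon with the isopropyl group to the sulfur, and O2-C4 joins the oxygen to the carbon with the ethyl group. Sulfur ends up on C6 and oxygen on C4, so each end of the chain takes one end of the double bond. The drawn product holds a ring of five atoms. Going round it from C4, one meets O2, N3, C6 and S9. C6-N3 is drawn triple on the left and double on the right, and S9-C4 drops to a single bond. N3 carries no group of its own, and it stays joined to O2 by a bond drawn single on both sides. The ethyl group and the hydrogen stay on C4 and the isopropyl group stays on C6, so none of these substituents is part of a drawn bond change.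

Two conventions apply to everything from here on. Here the level is B3LYP-D3(BJ)/def2-SVP in the gas phase, energies are told in electronic energy and a barrier is measured from the complex of the two partners, save where something else is named. Charges are IAO charges and bond orders are Wiberg bond orders in the IAO basis.

The atoms to watch are C6 with S9, and O2 with C4. The point at 24% of the stretch of the path in which the bonds change has an electronic energy at B3LYP-D3(BJ)/def2-SVP in the gas phase of 4.8 kcal/mol above the complex of the two partners, with 2.60 Å for C6-S9 (bond order 0.15), 2.42 Å for O2-C4 (0.15).

How high is the barrier between the two ends of the path? The calculation finds a barrier that comes to 5.5 kcal/mol above the complex of the two partners, in electronic energy at B3LYP-D3(BJ)/def2-SVP in the gas phase. Beside it stands a barrier that comes to 6.7 kcal/mol above the complex of the two partners, in electronic energy at ωB97M-V/def2-TZVP//B3LYP-D3(BJ)/def2-SVP in the gas phase.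

Where on the stretch does the transition state lie? 35% of the stretch of the path in which the bonds change lies before the transition state. And how far have C6-S9 and O2-C4 moved in bond order at that saddle point? The two forming bonds have made 23% of their change in bond order at the transition state, on average: by that measure (under 40% early, over 60% late) it is early; where it lies on the way, in per cent of the stretch, is another measure. Along the path the bonds change in one stage.

Now take C6-S9 and O2-C4 again, at a point beyond the transition state. The point at 75% of the stretch of the path in which the bonds change has an electronic energy at B3LYP-D3(BJ)/def2-SVP in the gas phase of 12.2 kcal/mol below the complex of the two partners, with 2.08 Å for C6-S9 (bond order 0.79), 1.79 Å for O2-C4 (0.69).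

The path goes on beyond the point at 75% of that stretch: the energy there is still 23.5 kcal/mol above the minimum at the product end of the path. The step as a whole comes with a reaction energy of -35.7 kcal/mol between the minima at the two ends of the path, in electronic energy at B3LYP-D3(BJ)/def2-SVP in the gas phase. For steps of this kind the more reliable ωB97M-V/def2-TZVP puts the reaction energy about 10 kcal/mol lower than B3LYP-D3(BJ)/def2-SVP does, which would make it about -46 kcal/mol for this step.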